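`C[Si](C)(C)C[C:8]([N:2](C)[SiH3:3])=[O:1]`

Start with what sits where. N2 carries a methyl group and the silyl group at Si3, whose other three substituents are hydrogens. N2 is also bonded to C8, and C8 carries O1 as a carbonyl oxygen. The third group on C8 is a methylene that leads to a trimethylsilyl group.

The step as drawn: `C[Si](C)(C)C[C:8]([N:2](C)[SiH3:3])=[O:1]>>C[Si](C)(C)C/[C:8](=[N:2]\C)[O:1][SiH3:3]`. The step drawn here, read from left to right, is a 1,3-shift of a silyl group from nitrogen to oxygen. Read off the drawing: Si3-N2 breaks, Si3-O1 forms, N2-C8 rises to a double bond and C8-O1 drops to a single bond. The methyl group stays on N2 and the methylene stays on C8.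

From the structures one would expect silicon to be bonded to N2 and O1 at once on its way across. The forecaster reasoned that silicon could expand its coordination and that the amide oxygen was already nucleophilic toward silicon. The forecaster thought that hydrogens alone on silicon would keep the group small and electrophilic. The forecaster judged that the trimethylsilylmethyl group on C8 would not change the picture much. The forecaster concluded that these features should ease the shift.

For the two ends of the step, the forecaster reasoned that the reactant would benefit from strong conjugation between nitrogen and the carbonyl group. The forecaster argued that the product would gain a stronger silicon-oxygen bond and that it would pay with a weaker carbon-nitrogen pi bond. These effects should nearly cancel, and they should leave the product very slightly less stable than the reactant.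

Now the energies. Barriers are counted from the reactant at its lowest located minimum; unless something else is named they are given in electronic energy, in the gas phase, at ωB97M-V/def2-TZVP//B3LYP-D3(BJ)/def2-SVP. The calculation finds a 10.1 kcal/mol barrier in electronic energy above the reactant at its lowest located minimum at ωB97M-V/def2-TZVP//B3LYP-D3(BJ)/def2-SVP in the gas phase. The blind forecast of 21.0 kcal/mol for the barrier in electronic energy above the reactant at its lowest located minimum at ωB97M-V/def2-TZVP//B3LYP-D3(BJ)/def2-SVP in the gas phase was 10.9 kcal/mol too high.

The same saddle point carries other numbers once the level changes. Keeping the structures of the saddle point and of the minima on both sides as B3LYP-D3(BJ)/def2-SVP gave them, the barrier in electronic energy above the reactant at its lowest located minimum in the gas phase is 12.4 kcal/mol at B3LYP-D3(BJ)/def2-SVP, 11.3 kcal/mol at B3LYP-D3(BJ)/6-31G(d), 13.5 kcal/mol at ωB97X-D/6-311+G(d,p) and 10.1 kcal/mol at ωB97M-V/def2-TZVP. Two of these levels get their shift spelled out. Set against B3LYP-D3(BJ)/def2-SVP, B3LYP-D3(BJ)/6-31G(d)//B3LYP-D3(BJ)/def2-SVP lowers the barrier, counted from the reactant at its lowest located minimum, by 1.1 kcal/mol, both in electronic energy in the gas phase. Set against B3LYP-D3(BJ)/def2-SVP, ωB97X-D/6-311+G(d,p)//B3LYP-D3(BJ)/def2-SVP raises the barrier, counted from the reactant at its lowest located minimum, by 1.1 kcal/mol, both in electronic energy in the gas phase.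

One more change to try comes last. Going from the gas phase to a conductor-like polarizable continuum model of acetonitrile at B3LYP-D3(BJ)/def2-SVP, in electronic energy, moves the barrier, counted from the reactant at its lowest located minimum, by 0.0 kcal/mol, which counts as about the same. Going from the gas phase to the SMD (solvation model based on density) continuum model of acetonitrile at B3LYP-D3(BJ)/def2-SVP, in electronic energy, moves the barrier, counted from the reactant at its lowest located minimum, by 0.6 kcal/mol, which counts as about the same. Two more shifts of the same kind come next. Going from the gas phase to a conductor-like polarizable continuum model of toluene at B3LYP-D3(BJ)/def2-SVP, in electronic energy, moves the barrier, counted from the reactant at its lowest located minimum, by 0.0 kcal/mol, which counts as about the same. Going from the gas phase to the SMD (solvation model based on density) continuum model of toluene at B3LYP-D3(BJ)/def2-SVP, in electronic energy, moves the barrier, counted from the reactant at its lowest located minimum, by 0.2 kcal/mol, which counts as about the same.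

Now where the step leads. The step has a 4.1 kcal/mol reaction energy in electronic energy between the minima at the two ends of the path at ωB97M-V/def2-TZVP//B3LYP-D3(BJ)/def2-SVP in the gas phase. The minima show a 5.7 kcal/mol reaction energy in electronic energy between the minima at the two ends of the path at B3LYP-D3(BJ)/def2-SVP in the gas phase. The molecules show a 4.1 kcal/mol reaction energy in electronic energy between the separate, relaxed molecules of the two sides at ωB97M-V/def2-TZVP//B3LYP-D3(BJ)/def2-SVP in the gas phase. The blind forecast of 2.0 kcal/mol for the reaction energy in electronic energy between the separate, relaxed molecules of the two sides at ωB97M-V/def2-TZVP//B3LYP-D3(BJ)/def2-SVP in the gas phase was 2.1 kcal/mol too low.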